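In `O=[S@@:7](c1cccc(Cl)c1)[O:2][CH2:3][C:6](Cl)=[CH2:9]>>O=[S:7](c1cccc(Cl)c1)([CH2:9][C:6](Cl)=[CH2:3])=[O:2]`, C9-S7 forms and C3-O2 breaks. As drawn, from left to right, this step is a [2,3] rearrangement of an allyl sulfinate to an allyl sulfone. Read from the structures, S7 starts with O2 as a single-bonded neighbour, O2 is tied to the methylene carbon C3, and C3 is joined through C6, which carries a chlorine, to the terminal alkene carbon C9. In the product the allyl unit hangs from S7 by its other end: C9 is now the methylene carbon on sulfur, C3 is the terminal alkene carbon, and O2 stands on sulfur as a second oxo oxygen. C6-C3 rises to a double bond, C9-C6 drops to a single bond, and O2-S7 rises to a double bond. The aryl ring on sulfur and the chlorine on C6 are carried through as they are. At the transition state the reacting atoms S7, O2, C3, C6 and C9 form a ring of five atoms.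

How high does that saddle point lie? From which point is its height counted, and how does the number respond to the level applied to the same structures? Where does the step lead in energy?

Unless something else is named, an energy here is an electronic energy at ωB97M-V/def2-TZVP on geometries from B3LYP-D3(BJ)/def2-SVP in the gas phase and a barrier is counted from the reactant at its lowest located minimum. On that footing the calculation finds a 37.7 kcal/mol barrier at ωB97M-V/def2-TZVP//B3LYP-D3(BJ)/def2-SVP in the gas phase, in electronic energy, above the reactant at its lowest located minimum. The minimum at the reactant end of the path is a starting point of its own. Counted from it, the same saddle point carries a 36.2 kcal/mol barrier at ωB97M-V/def2-TZVP//B3LYP-D3(BJ)/def2-SVP in the gas phase, in electronic energy, above the minimum at the reactant end of the path.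

The same geometries can also be taken through other levels of theory. Level after level on the same structures (the saddle point and the minima on both sides, from B3LYP-D3(BJ)/def2-SVP), the barrier in electronic energy above the reactant at its lowest located minimum in the gas phase reads 36.9 kcal/mol at B3LYP-D3(BJ)/def2-SVP, 30.3 kcal/mol at B3LYP-D3(BJ)/def2-TZVP, 38.1 kcal/mol at PBE0-D3(BJ)/def2-SVP, 43.2 kcal/mol at ωB97X-D/def2-SVP and 37.7 kcal/mol at ωB97M-V/def2-TZVP. Each of these can be set against the level that supplied the geometries. One comparison keeps the functional and changes the basis set: with B3LYP-D3(BJ)/def2-SVP as the reference, B3LYP-D3(BJ)/def2-TZVP//B3LYP-D3(BJ)/def2-SVP gives a barrier, counted from the reactant at its lowest located minimum, that is 6.6 kcal/mol lower, in electronic energy in the gas phase. Another keeps the basis set and changes the functional: with B3LYP-D3(BJ)/def2-SVP as the reference, PBE0-D3(BJ)/def2-SVP//B3LYP-D3(BJ)/def2-SVP gives a barrier, counted from the reactant at its lowest located minimum, that is 1.2 kcal/mol higher, in electronic energy in the gas phase. The remaining comparison on that basis set runs in the same way: with B3LYP-D3(BJ)/def2-SVP as the reference, ωB97X-D/def2-SVP//B3LYP-D3(BJ)/def2-SVP gives a barrier, counted from the reactant at its lowest located minimum, that is 6.3 kcal/mol higher, in electronic energy in the gas phase.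

There remains the end of the path. The step shows a reaction energy of 2.5 kcal/mol at B3LYP-D3(BJ)/def2-SVP in the gas phase, in electronic energy, between the minima at the two ends of the path. It shows a reaction energy of -11.5 kcal/mol at ωB97M-V/def2-TZVP//B3LYP-D3(BJ)/def2-SVP in the gas phase, in electronic energy, between the minima at the two ends of the path.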